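The task is to follow the step `C[C:2]#[N+:8][C-:6](c1ccc(Br)cc1)[CH:7]=[CH2:9]>>C[C:2]1=[N:8][C:6](c2ccc(Br)cc2)=[CH:7][CH2:9]1` along its path, from the open chain on the left to the ring on the right, and to say how high the barrier is and where the transition state lies.

At the reactant end stands `[CH2:9]=[CH:7][C-:6]([N+:8]#[C:2]C)c1ccc(Br)cc1`, an open chain whose reacting atoms run C2, N8, C6, C7, C9. C2 carries a methyl group and is triple-bonded to N8, which bears the formal positive charge. C6 bears the formal negative charge and a bromophenyl group. C6 is joined to C7 by a single bond. C7 is a vinyl carbon with one hydrogen, double-bonded to C9, the terminal methylene carbon.

As drawn, from left to right, this step is a 1,5-electrocyclisation of a C-vinyl nitrile ylide.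

The drawn product `C[C:2]1=[N:8][C:6](c2ccc(Br)cc2)=[CH:7][CH2:9]1` has a five-membered ring with one nitrogen atom, and it carries no formal charges. Reading the two sides against each other, C2-C9 is the new bond, and it joins the two ends of the chain. C6-C7 rises to a double bond. C7-C9 drops to a single bond. C2-N8 is drawn triple on the left and double on the right. C6 and N8 carry formal charges on the left only. The methyl group stays on C2 and the bromophenyl group stays on C6.

Energies and bond orders now enter. The level is B3LYP-D3(BJ)/def2-SVP in the gas phase and the energies are given in electronic energy, unless something else is named; a barrier is counted from the minimum at the reactant end of the path. Bond orders are Wiberg bond orders in the IAO basis. The path has a single stage.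

The bond to watch along the way is C2-C9, between the methyl-bearing carbon and the terminal methylene carbon. 26% into the stretch of the path in which the bonds change, the electronic energy at B3LYP-D3(BJ)/def2-SVP in the gas phase stands at 11.1 kcal/mol above the minimum at the reactant end of the path; C2-C9 is 2.50 Å long (bond order 0.24).

Where does the transition state lie? The transition state comes at 32% of the stretch of the path in which the bonds change.

How high is the barrier? The calculation gives an 11.4 kcal/mol barrier in electronic energy above the minimum at the reactant end of the path at B3LYP-D3(BJ)/def2-SVP in the gas phase, with an 8.9 kcal/mol barrier in electronic energy above the minimum at the reactant end of the path at ωB97M-V/def2-TZVP//B3LYP-D3(BJ)/def2-SVP in the gas phase beside it.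

How far has the bond change come at the transition state? Judged by how far the bond change has come at the transition state, 24% (under 40% early, over 60% late), the transition state is early; the per cent of the stretch says where it lies on the way, which is another measure.

At what point of the path does C2-C9 stand at the middle of its change? C2-C9 reaches half of its change at 52% of the stretch of the path in which the bonds change.

C2-C9 is again the bond to read. 95% into the stretch of the path in which the bonds change, the electronic energy at B3LYP-D3(BJ)/def2-SVP in the gas phase stands at 28.1 kcal/mol below the minimum at the reactant end of the path; C2-C9 is 1.70 Å long (bond order 0.94).

The point at 95% of that stretch is not the path's end: its energy stands 15.1 kcal/mol above the minimum at the product end of the path. The step carries a reaction energy in electronic energy between the minima at the two ends of the path at B3LYP-D3(BJ)/def2-SVP in the gas phase that comes to -43.2 kcal/mol. With the geometries unchanged, a better level, ωB97M-V/def2-TZVP, gives this step a reaction energy of -52.3 kcal/mol.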